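Notes to self on one proton step: `CC(C)(C)O[C@:4](Oc1ccccc1)([N@H+:8]1CCC[C@H]1C(=O)OCc1cn(-c2ccccc2)nn1)[O-:10].c1cc[nH:5][c:7](=[O:3])c1>>CC(C)(C)O[C@:4](Oc1ccccc1)([N:8]1CCC[C@H]1C(=O)OCc1cn(-c2ccccc2)nn1)[OH:10].c1cc[n:5][c:7]([OH:3])c1`

On seeing these structures the forecaster pictured the pyridone as a two-handed shuttle. In the forecaster's view N5 would hand H5 to O10, while O3 would take H8 from N8.

Off the drawing: C4 carries a tert-butoxy group, a phenoxy group, O10 and N8. N8 sits in a five-membered ring and bears H8 and the positive charge, and O10 bears the negative charge. In the pyridone N5 bears H5, and O3 is double-bonded to C7. On the right-hand side O10 bears the former H5 and O3 bears the former H8. So O10-H5 and H8-O3 form, while N8-H8 and N5-H5 break.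

The forecaster reasoned that the separated charges on N8 and O10 would be very unfavourable in the gas phase because nothing would screen them. Neutralising them should release a lot of energy. The forecaster judged that the pyridone would pay only a small tautomerisation cost. The step should therefore have an early, low barrier. The forecaster assumed two strong contacts between the partners, N5-H5 to O10 and N8-H8 to O3. It reasoned that these would leave little heavy-atom motion to do. Zero-point loss of the stretching modes and thermal corrections might shrink the climb further.

The transfer should be asynchronous. The forecaster reasoned that O10 would be a far stronger base than anything else present. It thought the pyridone proton would be fairly acidic. H5 should therefore sit largely on O10 at the saddle point, shared with N5. That bond should be somewhat stretched relative to a normal hydroxyl bond. H8 would then be the proton in flight toward O3. The forecaster expected N8-H8 to be stretched beyond its usual length and unbroken, as should go with an early transition state.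

What happens here is a proton relay through 2-pyridone that turns a zwitterionic tetrahedral adduct into the neutral form.

OrbMol v2 (a neural network potential) yielded both energies and geometries. For the energies, barriers start from the starting minimum, as gas-phase free energy (298 K and 1 atm, low modes after Grimme); at the start of the path the molecules lie together as a single complex.

The step comes with a reaction energy of -0.8 kcal/mol between the minima at either end, the products lying together as one complex. At this level, and from complex to complex, the step releases less energy than the forecaster expected. For its height, the calculation finds a barrier that comes to 2.9 kcal/mol, and the blind forecast of 2.5 kcal/mol for the barrier ended up 0.4 kcal/mol too low. Just one starting conformer and arrangement of the partners was followed.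

Now the geometry. For the bonds that break, the optimised structures have an N8-H8 separation of 1.05 Å at the start of the path and N5-H5 measuring 1.04 Å at the path's start. For the bonds that form, the computed structures show O10-H5 of length 1.00 Å at the product end and H8-O3 measuring 1.00 Å in the path's last minimum.

On to the proton landing on the adduct, where the geometry has O10-H5 measuring 1.19 Å at the saddle. The forecast of 1.15 Å for O10-H5 lay 0.04 Å too short. H8-O3 in the transition state, 1.27 Å, is longer than O10-H5, 1.19 Å.

Next, how far each bond has changed. Bond orders are Wiberg values, from GFN2-xTB. The bonds that form show O10-H5 with a bond order of 0.47 at the saddle and H8-O3 with a bond order of 0.38. The bonds that break show N8-H8 with a bond order of 0.50 and N5-H5 with a bond order of 0.40. Beside these the computation yields C4-O10 with a bond order of 1.14 and O3-C7 with a bond order of 1.32.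

Back to lengths, this time on the two nitrogens. N5-H5 at the saddle, 1.30 Å, is longer than N8-H8, 1.23 Å. The blind forecast of 1.20 Å for N8-H8 at the transition state came out 0.03 Å too short. The potential approximates ωB97M-V/def2-TZVPD. To match DFT on like steps, the energy of the saddle point was lowered by three tenths of a kcal/mol.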